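`CC(C)(C)O[C@H:1]1[CH:7]=[CH:4][CH2:9]1>>CC(C)(C)O/[CH:1]=[CH:7]/[CH:4]=[CH2:9]`

`COc1cccc([C@@H:1]2[CH:7]=[CH:4][CH2:9]2)c1>>COc1cccc(/[CH:1]=[CH:7]/[CH:4]=[CH2:9])c1`

Each of the two reactions drawn here, read from left to right, is an electrocyclic ring opening of a cyclobutene.

Both reactions share one four-membered carbon ring and one set of bond changes. In the ring, C1 is joined to C7 and to C9, C7 carries the double bond to C4, and C4 is joined to C9, the methylene carbon. The single bond C1-C9 breaks, and this opens the ring; the four carbons remain one chain in the order C1, C7, C4, C9. In the same step, C1-C7 rises to a double bond, C4-C9 rises to a double bond, and C7-C4 drops to a single bond. The one group that is changed sits on C1, an atom of the breaking bond, which also bears one hydrogen. In the tert-butoxy member, an ether oxygen is attached directly to C1 and carries a tert-butyl group. In the 3-methoxyphenyl member, a benzene ring is attached to C1 through one of its ring carbons, and a methoxy group stands meta to that carbon. C7, C4 and C9 bear hydrogens alone in both members. Each product is an open-chain butadiene that keeps its group on the terminal carbon C1 and ends at the other terminus in the methylene carbon C9.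

Either member's barrier starts from the reactant at its lowest located minimum; one set of geometries, from the gas phase, serves both media; every barrier below is an electronic energy at B3LYP-D3(BJ)/def2-SVP; a gap is called only where it is larger than 1.0 kcal/mol. In the gas phase, the tert-butoxy member has a barrier of 23.4 kcal/mol and the 3-methoxyphenyl member one of 27.3 kcal/mol; between the two lies a gap of 3.9 kcal/mol, the tert-butoxy member being the lower. The tert-butoxy member comes to a barrier of 23.2 kcal/mol in a conductor-like polarizable continuum model of acetonitrile, the 3-methoxyphenyl member to one of 27.2 kcal/mol; between the two lies a gap of 4.0 kcal/mol, the tert-butoxy member being the lower. From the gas phase to the conductor-like model of acetonitrile the tert-butoxy member's barrier moves by -0.2 kcal/mol and the 3-methoxyphenyl member's by -0.1 kcal/mol; the gap, the 3-methoxyphenyl member's barrier less the tert-butoxy member's, goes from +3.9 kcal/mol to +4.0 kcal/mol: a move of 0.1 kcal/mol. Taking the counted pairs of the class together, 177 pairs of 120 reactions, the sizes of the moves have these medians: 0.2 kcal/mol for a barrier, 0.2 kcal/mol for a gap; for eight of ten gaps the move is 0.4 kcal/mol or less; counted over the 110 pairs whose gap is called in the gas phase: the same order in the conductor-like model of acetonitrile in 108, the other order in none, too close to call in 2; this pair is among those counted. If a further pair of this class is in question, what the gap is in the gas phase serves as the estimate in the conductor-like model of acetonitrile, and eight of ten stay within 0.4 kcal/mol of that; a barrier's own median move, 0.2 kcal/mol, does not exceed a gap's 0.2 kcal/mol; these numbers are on the change of medium alone, not on how true the continuum model is. Worked on this pair: a move of 0.1 kcal/mol, within the allowance of 0.4 kcal/mol; the tert-butoxy member has the lower barrier in the gas phase and in the conductor-like model of acetonitrile alike: the order holds.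

How often such an estimate holds was counted on some computed cases of the class; for further cases it may hold less often.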